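Exam question: trace the reaction of `Fc1ccccc1[C:6]#[N+:3][S-:2]` with `[CH2:5]=[CH:1]OC` along its path, from the two partners to the ring, and give its barrier and its reaction energy.

The answer starts from the groups on the reacting atoms. In the nitrile sulfide, C6 carries a phenyl ring with a fluorine on the ring carbon next to the point of attachment, and C6 is joined by a triple bond to N3, which bears a formal positive charge. N3 is joined to S2, which bears a formal negative charge and has no other neighbour. In the alkene, C1 carries a methoxy group and one hydrogen, and C1 is joined by a double bond to C5, a methylene end.

The reaction as drawn, with its labels, is `Fc1ccccc1[C:6]#[N+:3][S-:2].CO[CH:1]=[CH2:5]>>CO[C@@H:1]1[C:6](c2ccccc2F)=[N:3][S:2][CH2:5]1`. As drawn, from left to right, this step is a 1,3-dipolar cycloaddition of a nitrile sulfide to an alkene.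

Two bonds form, C6-C1 and S2-C5. C6-N3 is drawn as a triple bond on the left and as a double bond on the right, and C1-C5 drops to a single bond. The new ring in `CO[C@H:1]1[CH2:5][S:2][N:3]=[C:6]1c1ccccc1F` has five members: one sulfur, one nitrogen and three carbons. The methoxy group stays on C1, the fluorinated phenyl ring stays on C6, and the formal charges on N3 and S2 are gone as drawn.

Now the path. For the energies along it, barriers are counted from the complex of the two partners; unless something else is named they are given in electronic energy, in the gas phase, at B3LYP-D3(BJ)/def2-SVP. For the bonds, the bond orders are of Wiberg's kind, in the IAO basis.

Look at the pairs C6 and C1, S2 and C5. At 3% of the stretch of the path in which the bonds change the electronic energy at B3LYP-D3(BJ)/def2-SVP in the gas phase is 9.2 kcal/mol above the complex of the two partners, with C6-C1 at 2.60 Å (bond order 0.05), S2-C5 at 2.93 Å (0.06).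

Where does the transition state lie? The transition state lies at 39% of the stretch of the path in which the bonds change. Judged by how far the bond changes have come, the transition state is early.

How high is it? The calculation gives a barrier in electronic energy above the complex of the two partners at B3LYP-D3(BJ)/def2-SVP in the gas phase that comes to 17.0 kcal/mol. Next to it stands a barrier in electronic energy above the complex of the two partners at ωB97M-V/def2-TZVP//B3LYP-D3(BJ)/def2-SVP in the gas phase that comes to 19.5 kcal/mol.

In how many stages does the path run? The path runs in one stage.

Do C6-C1 and S2-C5 change together or one after the other? C6-C1 reaches half of its change at 49% of the stretch of the path in which the bonds change, and S2-C5 reaches half of its change at 52% of that stretch.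

Look once more at C6-C1 and S2-C5. At 49% of the stretch of the path in which the bonds change the electronic energy at B3LYP-D3(BJ)/def2-SVP in the gas phase is 15.7 kcal/mol above the complex of the two partners, with C6-C1 at 2.07 Å (bond order 0.47), S2-C5 at 2.56 Å (0.44).

At 49% of that stretch the path is not yet at its end: the energy there lies 44.5 kcal/mol above the minimum at the product end of the path. For the whole step the calculation finds a -28.8 kcal/mol reaction energy in electronic energy between the minima at the two ends of the path at B3LYP-D3(BJ)/def2-SVP in the gas phase. On the same geometries the more reliable ωB97M-V/def2-TZVP gives this step a reaction energy of -39.2 kcal/mol.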